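`CC(=O)OC[C:6](=[C:3]=[O:9])[C:5](C)=[O:4].C[CH:10]=[O:8]`

The two reactions differ in one group, the substituent on C6: an acetoxymethyl group in `CC(=O)OC[C:6](=[C:3]=[O:9])[C:5](C)=[O:4]` and a 2-furyl group in `C[C:5](=[O:4])[C:6](c1ccco1)=[C:3]=[O:9]`. Everything else is shared: the carbonyl group of C5 and O4, the cumulated chain from C6 through C3 to O9, and the partner `C[CH:10]=[O:8]`. With the acetoxymethyl group, the reaction as drawn is `CC(=O)OC[C:6](=[C:3]=[O:9])[C:5](C)=[O:4].C[CH:10]=[O:8]>>CC(=O)OC[C:6]1=[C:5](C)[O:4][C@@H:10](C)[O:8][C:3]1=[O:9]`. The 2-furyl member runs through the same labelled atoms: `C[C:5](=[O:4])[C:6](c1ccco1)=[C:3]=[O:9].C[CH:10]=[O:8]>>C[C:5]1=[C:6](c2ccco2)[C:3](=[O:9])[O:8][C@H:10](C)[O:4]1`. Two new bonds form, O4-C10 and C3-O8. C5-C6 rises to a double bond, C6-C3 drops to a single bond, and O4-C5 and C10-O8 each drop to a single bond. The varied group stands directly on an atom that changes its bonds: C6 is the shared end of C5-C6 and C6-C3. C3 is a neighbour of C6, and O4 is joined to C6 through C5.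

What does exchanging the group on C6 do to the barrier? Do the forming bonds reach the same progress at the transition state? How evenly do the bonds change, and where does each step end? Throughout, the level is ωB97M-V/def2-TZVP//B3LYP-D3(BJ)/def2-SVP in the gas phase and the energies are given in electronic energy, unless something else is named; a barrier is counted from the separated molecules. For the barrier, from the 2-furyl member to the acetoxymethyl member the barrier in electronic energy above the separated molecules at ωB97M-V/def2-TZVP//B3LYP-D3(BJ)/def2-SVP in the gas phase goes up by 2.7 kcal/mol, from 4.4 kcal/mol to 7.1 kcal/mol.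

Next come the two transition states. Bond orders are Wiberg bond orders in the IAO basis and charges are IAO charges, at B3LYP-D3(BJ)/def2-SVP. Along the path, the transition state is early in both members. The bonds to ask about are O4-C10 and C3-O8: how far has each come, and what charge sits on their four atoms? The two members are about the same in the mean share of their change in bond order that the two forming bonds have made, the charge on O4, the charge on C3, the charge on C10 and the charge on O8, all at the transition state. How evenly do all the bonds change in each member? The synchronicity at the transition state of the acetoxymethyl member, 0.69, is smaller than that at the transition state of the 2-furyl member, 0.82. The step ends at the drawn product, with both new bonds in its ring. The reaction energy in electronic energy between the separate, relaxed molecules of the two sides at ωB97M-V/def2-TZVP//B3LYP-D3(BJ)/def2-SVP in the gas phase for the acetoxymethyl member, -33.0 kcal/mol, is higher than that for the 2-furyl member, -34.8 kcal/mol. For the method that produced the geometries, the barrier in electronic energy above the separated molecules at B3LYP-D3(BJ)/def2-SVP in the gas phase for the 2-furyl member, 0.8 kcal/mol, is lower than that for the acetoxymethyl member, 2.6 kcal/mol.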